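Bonds to account for in `CCC[CH2:7][C:3](=[O:5])[N-:8][N+:1](C)(C)C>>CCC[CH2:7][N:8]=[C:3]=[O:5].C[N:1](C)C`: C7-N8 forms, C7-C3 breaks, N8-N1 breaks. The step drawn here, read from left to right, is a Curtius-type rearrangement of an N-acyl aminimide, the carbon group passing from the acyl carbon to nitrogen as the tertiary amine leaves.

Reading the left side first. C3 is the carbonyl carbon: double-bonded to O5, single-bonded to N8 and to C7, the methylene end of the butyl group. N8 carries the formal negative charge and is bonded to N1, which holds three methyl groups and the formal positive charge. On the right side, N8 holds C7 and is double-bonded to C3, O5 is still double-bonded to C3, and N1 has left with its methyl groups as `CN(C)C`. C3-N8 rises to a double bond. Both formal charges are gone on the right.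

Open questions for myself. Two bonds break and one forms, so does anything sit between the two ends, say a species with N1 gone and C7 still on C3? Which of the two breaking bonds has gone further at the saddle point? Where does that saddle point lie between the two ends? And how high is it?

Taking the path itself: the path runs in one stage. The saddle point has lengths of 2.02 Å for C7-N8 and 1.78 Å for C7-C3 and 2.24 Å for N8-N1 at the transition state. For comparison, the reactant end of the path has C7-C3 measuring 1.52 Å at the reactant end of the path and N8-N1 measuring 1.47 Å. The new bond ends up as C7-N8 measuring 1.44 Å at the product end of the path.

Now how far each bond has come. By bond order is meant the Wiberg bond order in the IAO basis, by charge the IAO charge, at B3LYP-D3(BJ)/def2-SVP. N8-N1 has made 76% of its change in bond order at the transition state. Next, C7-C3 has made 48% of its change in bond order, and C7-N8 has made 33% of its change in bond order. Along the path C7-N8 lags behind N8-N1, and along the path C7-C3 lags behind N8-N1. The bond order of C7-C3 at the transition state, 0.50, is larger than that of N8-N1, 0.23. As for position, the three forming and breaking bonds have made 52% of their change in bond order on average at the transition state, and this is a central transition state.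

Which nitrogen takes up electrons as N8-N1 stretches? At the start of the path the calculation has N1 with a charge of 0.17 e at the reactant end of the path and N8 with a charge of -0.47 e. The saddle point has N1 with a charge of -0.13 e at the transition state and N8 with a charge of -0.32 e.

Now the height of the climb. Unless something else is named, barriers are counted from the reactant at its lowest located minimum and given in free energy (low modes after Grimme, 1 atm), in the gas phase, at M06-2X/def2-TZVP//B3LYP-D3(BJ)/def2-SVP. In the calculation, with the saddle point and the minima on both sides kept as optimised at B3LYP-D3(BJ)/def2-SVP, the barrier in free energy (low modes after Grimme, 1 atm) above the reactant at its lowest located minimum in the gas phase comes to 27.8 kcal/mol at B3LYP-D3(BJ)/def2-SVP, 24.1 kcal/mol at B3LYP/6-31G(d), 24.9 kcal/mol at B3LYP-D3(BJ)/def2-TZVP, 32.4 kcal/mol at M06-2X/6-311+G(d,p) and 32.3 kcal/mol at M06-2X/def2-TZVP.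

And where does the step end? Between the two sides the calculation has a -32.7 kcal/mol reaction energy between the separate, relaxed molecules of the two sides, in free energy (low modes after Grimme, 1 atm) at M06-2X/def2-TZVP//B3LYP-D3(BJ)/def2-SVP in the gas phase.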